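`C[C:3](=O)[O:6]/[CH:4]=[CH:5]\[C:2](c1ccoc1)=[O:9]>>C[C:3](=O)[O:9]/[C:2](c1ccoc1)=[CH:5]\[CH:4]=[O:6]`

`C[C:3](=O)[O:6]/[CH:4]=[CH:5]\[C:2](c1ccccn1)=[O:9]>>C[C:3](=O)[O:9]/[C:2](c1ccccn1)=[CH:5]\[CH:4]=[O:6]`

Taken from left to right as drawn, the one reaction is a 1,5-shift of an acyl group between the two oxygens of an enol ester of a 1,3-dicarbonyl compound and so is the other.

The 3-furyl member and the 2-pyridyl member share the acetyl group, with C3 as its carbonyl carbon, and the chain O6, C4, C5, C2, O9. On the left-hand side of each, C3 is bonded to O6 in an enol ester: O6 is bonded to C4, C4 is double-bonded to C5, and C5 is joined to C2, a ketone carbon whose carbonyl oxygen is O9. On the right-hand side stands an isomer in which the acetyl group is on O9, now an enol ester oxygen on C2, and C4 is an aldehyde carbon. The right-hand side has the new bond O9-C3, and O6-C3 is gone. C2-C5 and C4-O6 each rise to a double bond; O9-C2 and C5-C4 each drop to a single bond. The one group that is changed is the ring on C2. In the 3-furyl member it is a five-membered ring with one ring oxygen, one atom removed from the ring carbon bonded to C2. In the 2-pyridyl member it is a six-membered ring whose nitrogen is bonded directly to that ring carbon. On both sides of both reactions the ring stands on C2, an atom whose bonds change, and next to O9 and C5.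

Which member has the lower, that is the more negative, reaction energy is said only for differences above 1.0 kcal/mol; a reaction energy is, for both members, the difference between the reactant and the product, each at its lowest located minimum, left-hand side subtracted from right-hand side; the structures of reactants and products were optimised once, at B3LYP-D3(BJ)/def2-SVP, and both levels use them; only the level changes; the reaction energies stay electronic and in the gas phase. Taken at B3LYP-D3(BJ)/def2-SVP, the reaction energy is 0.7 kcal/mol in the 3-furyl member's case and 2.0 kcal/mol in the 2-pyridyl member's: a difference of 1.3 kcal/mol, and the 3-furyl member lies lower. At ωB97M-V/def2-TZVP the reaction energy of the 3-furyl member is 2.4 kcal/mol and that of the 2-pyridyl member 3.1 kcal/mol, 0.7 kcal/mol from each other: no lower member is named. The 2-pyridyl member's reaction energy less the 3-furyl member's equals the energy of an exchange on paper, in which the 2-pyridyl member's reaction runs forwards and the 3-furyl member's backwards. Putting ωB97M-V/def2-TZVP in place of B3LYP-D3(BJ)/def2-SVP shifts the 3-furyl member's reaction energy by +1.7 kcal/mol and the 2-pyridyl member's by +1.1 kcal/mol: the difference goes from +1.3 kcal/mol to +0.7 kcal/mol, a change of 0.6 kcal/mol. The count for this class covers 310 pairs built from 234 reactions: signs aside, the median is 0.3 kcal/mol for a reaction energy's shift and 0.3 kcal/mol for a difference's change, and 0.8 kcal/mol bounds the change in eight pairs out of ten; of 83 pairs with a lower member at B3LYP-D3(BJ)/def2-SVP, that member is still the lower at ωB97M-V/def2-TZVP in 56, the other one in none, and the call is too close in 27; this pair was itself counted. In the case of one more pair from this class, the difference at B3LYP-D3(BJ)/def2-SVP is kept as the estimate at ωB97M-V/def2-TZVP, with 0.8 kcal/mol either way covering eight cases out of ten; the ranking is kept in 56 of 83 ranked pairs; here the difference is no steadier than a single reaction energy, whose median shift is 0.3 kcal/mol against 0.3 kcal/mol; the accuracy of either level is not what these counts test. This pair: a change of 0.6 kcal/mol in the difference, within the 0.8 kcal/mol that covers eight pairs in ten; the 3-furyl member lies lower at B3LYP-D3(BJ)/def2-SVP, while at ωB97M-V/def2-TZVP no lower member can be named.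

How often such an estimate holds was counted on some computed cases of the class; for further cases it may hold less often.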